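`C[Si](C)(C)[N:9]=[N+:4]=[N-:2].CS[C:3]#[CH:8]`

Ring of the reacting atoms at the saddle point: five atoms, N9, N4, N2, C3 and C8, drawn from the two molecules in `C[Si](C)(C)[N:9]=[N+:4]=[N-:2].CS[C:3]#[CH:8]>>CS[c:3]1[n:2][n:4][n:9]([Si](C)(C)C)[cH:8]1`. As drawn, from left to right, this step is a 1,3-dipolar cycloaddition of an azide to an alkyne.

The azide is `C[Si](C)(C)[N:9]=[N+:4]=[N-:2]`, trimethylsilyl azide. Silicon carries three methyl groups, and its fourth bond is to N9. From N9 runs an unbranched chain of three nitrogens, N9, N4 and N2, with N9-N4 and N4-N2 both drawn double. N4 carries the formal plus charge and N2, the end of the chain, carries the formal minus charge. N2 has no substituent at all, while N9 bears the silicon.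

The alkyne is `[CH:8]#[C:3]SC`, methyl ethynyl sulfide. C3 and C8 are the two carbons of the triple bond. C3 carries the sulfur, which in turn carries a methyl group. C8 carries the terminal hydrogen.

The labels fix the pairing as drawn: the silicon-bearing end of the azide joins the hydrogen-bearing carbon, and the bare end joins the sulfur-bearing carbon. Two bonds form, N9-C8 and N2-C3. Nothing breaks: N9-N4, N4-N2 and C8-C3 all remain as bonds between the same atoms. No bond to silicon or sulfur changes either.

New in `CS[c:3]1[cH:8][n:9]([Si](C)(C)C)[n:4][n:2]1` is a ring of three nitrogens in a row and two carbons, closed by those two bonds, and the formal charges on N4 and N2 are gone. N9 now bears the silicon, C3 the sulfur and C8 its hydrogen, while N4 and N2 bear no substituent.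

B3LYP-D3(BJ)/def2-SVP for energies, geometries and harmonic frequencies alike, ideal gases at 298.15 K and 1 atm each; in this class two molecules meet at the saddle point, and barriers count from the separated molecules. Added here are the changes in zero-point energy and thermal enthalpy and the entropy term, which is minus the temperature times the change in entropy. 15.3 kcal/mol in electronic energy, 27.9 kcal/mol in free energy: a correction of +12.6 kcal/mol. Two molecules become one unit at the saddle point, so free motion turns into vibration: the entropy term alone comes to +12.3 kcal/mol. 132 reactions counted for the class: a median correction of +12.4 kcal/mol, four in five between +11.5 kcal/mol and +14.1 kcal/mol; here it lies inside that range. For a further reaction of the class: its electronic barrier plus 12.4 kcal/mol, margin 1.7 kcal/mol: enough in at least four of five counted reactions. Here: 15.3 kcal/mol plus 12.4 kcal/mol makes 27.7 kcal/mol, against 27.9 kcal/mol computed: 0.2 kcal/mol apart, inside the margin.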